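Bonds to track, by label, in `C[C:8]#[N+:2][S-:5].CO[C@@H](C)[CH:6]=[O:1]>>CO[C@@H](C)[C@@H:6]1[C:8](C)=[N:2][S:5][O:1]1`: C8-C6 and S5-O1 are the new ones on the product side. As drawn, from left to right, this step is a 1,3-dipolar cycloaddition of a nitrile sulfide to a carbonyl group. This way round is one of two ways in which these two partners could add; calculation alone does not settle which way such partners take in an experiment.

Left side, nitrile sulfide: C8 carries a methyl group and is triple-bonded to N2. N2 bears the formal positive charge and is bonded to S5, the end atom, which bears the formal negative charge. Left side, other partner: an aldehyde. C6 is its carbonyl carbon, double-bonded to O1, with one hydrogen on it. The other neighbour of C6 is a stereogenic carbon carrying a methoxy group, a methyl group and a hydrogen.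

Right side: one molecule, no formal charges, with a five-membered ring. Ring order, for my notes: O1, S5, N2, C8, C6, then back to O1. C8-C6 joins the nitrile carbon to the carbonyl carbon, and S5-O1 joins the two end atoms. No drawn bond is cut outright. C6-O1 drops to a single bond, and C8-N2 drops to a double bond. C6 now has four neighbours, O1, C8, its hydrogen and the stereogenic carbon, and is drawn as a second stereocentre with a defined configuration. S5 now sits between N2 and O1.

A reaction energy is the difference between the separate, relaxed molecules of the two sides; electronic energies in the gas phase are used throughout; the geometries come from B3LYP-D3(BJ)/def2-SVP and stay the same at both levels. The reaction energy of this step is -18.2 kcal/mol at B3LYP-D3(BJ)/def2-SVP, -18.3 kcal/mol at B3LYP-D3(BJ)/def2-TZVP: a shift of -0.1 kcal/mol. Within the class, over 63 counted steps, the shift has a median of +2.9 kcal/mol, eight of ten from +2.2 kcal/mol to +3.5 kcal/mol; this step is not among those counted; it lies under that span. As to a further step of the class, add 2.9 kcal/mol to its reaction energy at B3LYP-D3(BJ)/def2-SVP to estimate the one at B3LYP-D3(BJ)/def2-TZVP, allowing 0.7 kcal/mol, that span's farthest reach from its median; what the margin covers is the shift's spread among the counted steps, not the error of either level. Worked on this step, -18.2 kcal/mol plus 2.9 kcal/mol makes -15.3 kcal/mol; the value computed at B3LYP-D3(BJ)/def2-TZVP is -18.3 kcal/mol; 3.0 kcal/mol apart, outside the margin. B3LYP-D3(BJ)/def2-TZVP puts this step's reaction energy too high: on the same geometries ωB97M-V/def2-TZVP gives -27.4 kcal/mol.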